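Which groups stand on or next to the reacting atoms? The step is drawn as `CO[B:2](OC)[CH2:9]/[CH:4]=[CH:5]/Cl.FC[CH:6]=[O:3]>>CO[B:2](OC)[O:3][C@@H:6](CF)[C@H:5](Cl)[CH:4]=[CH2:9]`.

The step drawn here, read from left to right, is an allylboration of an aldehyde.

What are the two molecules on the left? One is `CO[B:2]([CH2:9]/[CH:4]=[CH:5]/Cl)OC`. Its boron atom, B2, carries two methoxy groups and is bonded to the methylene carbon C9. C9 is attached to C4, and a double bond joins C4 to C5, which bears a chlorine atom. The other molecule is `[O:3]=[CH:6]CF`, an aldehyde. Its carbonyl carbon, C6, is doubly bonded to O3 and carries a fluoromethyl group.

What stands on the right? A single molecule, `[CH2:9]=[CH:4][C@@H:5](Cl)[C@H:6](CF)[O:3][B:2](OC)OC`, in which boron is bonded to three oxygen atoms. C5 and C6 are both drawn with a defined configuration, with the chlorine atom on C5 and the fluoromethyl group on C6.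

Which bonds are new, and which are gone? Two bonds form. C5-C6 joins the chlorine-bearing carbon to the former carbonyl carbon, and B2-O3 joins boron to the former carbonyl oxygen. One bond breaks: C9-B2.

What becomes of the remaining bonds between the reacting atoms? O3-C6 drops to a single bond, and so does C5-C4. C4-C9 rises to a double bond, and C9 ends as a methylene end.

In this class two molecules become one; for both reaction energies the reactant side's energy is taken off the product side's: a difference between the separate, relaxed molecules of the two sides; everything here is at B3LYP-D3(BJ)/def2-SVP in the gas phase, the geometries and harmonic frequencies too; 298.15 K, every species an ideal gas at 1 atm.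

This step has an electronic reaction energy of -49.5 kcal/mol; in free energy it stands at -31.9 kcal/mol: a correction of +17.6 kcal/mol.

Two molecules end as one, so free motion has turned into vibration: the entropy term alone comes to +14.0 kcal/mol; the remaining +3.6 kcal/mol of the correction comes from zero-point energy and thermal enthalpy.

Over all 22,021 computed steps in which two molecules become one, whatever their class, none larger than 28 non-hydrogen atoms, the middle one of the corrections is +18.1 kcal/mol; four in five stay between +16.1 kcal/mol and +19.7 kcal/mol; without a class to go by, the estimate is the electronic reaction energy plus 18.1 kcal/mol, give or take 2.0 kcal/mol. The margin is too narrow for some kinds of joining, though, whose correction is only about 15 kcal/mol.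

Set apart as this class, 98 counted steps show a median correction of +16.9 kcal/mol, with +15.9 kcal/mol to +18.5 kcal/mol for four in five; this step's own correction lies inside that range.

On a further step of the class the estimate of the reaction energy in free energy is its electronic reaction energy plus 16.9 kcal/mol, give or take 1.6 kcal/mol, that range's farthest reach from its median; the margins told here describe the correction's spread, not the reaction energy's accuracy.

The coarser rule, worked on this step, gives -31.4 kcal/mol where the calculation has -31.9 kcal/mol: 0.5 kcal/mol apart, inside the coarser rule's margin of 2.0 kcal/mol.

With the class known, -49.5 kcal/mol plus 16.9 kcal/mol comes to -32.6 kcal/mol, which leaves 0.7 kcal/mol to the computed -31.9 kcal/mol, inside the class's margin of 1.6 kcal/mol; on this step the rule by the count of molecules is the closer of the two.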